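In `N#CC[N:9]=[N+:4]=[N-:1].C/[CH:2]=[CH:5]\CO>>C[C@@H:2]1[N:1]=[N:4][N:9](CC#N)[C@@H:5]1CO`, N9 of the azide carries a cyanomethyl group and N1 is its free end. C2 of the alkene bears a methyl group, C5 bears a hydroxymethyl group, and these two groups stand cis across C5-C2.

As drawn, from left to right, this step is a 1,3-dipolar cycloaddition of an azide to an alkene.

What must change? N9-C5 and N1-C2 are the two new bonds. C5-C2 drops to a single bond, and N9-N4 drops to a single bond too. The product holds a ring of five atoms, with the methyl group on C2, the hydroxymethyl group on C5 and the cyanomethyl group on N9.

How high should the climb be? The forecaster reasoned that neither alkene carbon carries a conjugated group that would activate the double bond. It expected alkyl groups on both alkene carbons to put the barrier above that of a terminal alkene. It expected only slight help from the cyanomethyl group through its one saturated carbon.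

What should the step release? The forecaster reasoned that two pi bonds are traded for two sigma bonds and that a nitrogen-nitrogen pi bond remains. It expected the product ring and the cis groups to trim the exothermicity. It expected a clearly negative value all the same.

How high is the saddle point? For what comes next, the level is ωB97M-V/def2-TZVP//B3LYP-D3(BJ)/def2-SVP in the gas phase and the energies are given in electronic energy, unless something else is named; a barrier is counted from the separated molecules. The calculation finds a barrier in electronic energy above the separated molecules at ωB97M-V/def2-TZVP//B3LYP-D3(BJ)/def2-SVP in the gas phase that comes to 16.7 kcal/mol. The blind forecast of 25.0 kcal/mol for the barrier in electronic energy above the separated molecules at ωB97M-V/def2-TZVP//B3LYP-D3(BJ)/def2-SVP in the gas phase came out 8.3 kcal/mol too high.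

What happens to this figure as each further kind of energy comes in? With zero-point energy included, the step has a barrier in electronic energy with zero-point energy above the separated molecules at ωB97M-V/def2-TZVP//B3LYP-D3(BJ)/def2-SVP in the gas phase that comes to 17.6 kcal/mol. Enthalpy comes next, with a barrier in enthalpy above the separated molecules at ωB97M-V/def2-TZVP//B3LYP-D3(BJ)/def2-SVP in the gas phase that comes to 17.1 kcal/mol.

Free energy is the next kind to ask about. Going from electronic energy to free energy (harmonic, 1 atm) at B3LYP-D3(BJ)/def2-SVP in the gas phase raises the barrier, counted from the separated molecules, by 13.1 kcal/mol. On the energies used so far, the step shows a barrier in free energy (harmonic, 1 atm) above the separated molecules at ωB97M-V/def2-TZVP//B3LYP-D3(BJ)/def2-SVP in the gas phase that comes to 29.8 kcal/mol.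

The treatment of low modes after Grimme gives each vibration an entropy between that of a harmonic oscillator and that of a free rotor, closer to the rotor the softer the vibration, and it keeps zero-point energy and enthalpy harmonic. Under this treatment the saddle point stands at a barrier in free energy (low modes after Grimme, 1 atm) above the separated molecules at ωB97M-V/def2-TZVP//B3LYP-D3(BJ)/def2-SVP in the gas phase that comes to 30.6 kcal/mol.

The standard state is the last choice. Harmonic vibrations give a barrier in free energy (harmonic, 1 M) above the separated molecules at ωB97M-V/def2-TZVP//B3LYP-D3(BJ)/def2-SVP in the gas phase that comes to 27.9 kcal/mol. With low modes after Grimme, the same change of state gives a barrier in free energy (low modes after Grimme, 1 M) above the separated molecules at ωB97M-V/def2-TZVP//B3LYP-D3(BJ)/def2-SVP in the gas phase that comes to 28.7 kcal/mol.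

Where does the step lead? The path ends with a reaction energy of -30.5 kcal/mol in electronic energy between the minima at the two ends of the path at ωB97M-V/def2-TZVP//B3LYP-D3(BJ)/def2-SVP in the gas phase. The same two minima show a reaction energy of -24.7 kcal/mol in electronic energy between the minima at the two ends of the path at B3LYP-D3(BJ)/def2-SVP in the gas phase. The calculation also reports a reaction energy of -38.0 kcal/mol in electronic energy between the separate, relaxed molecules of the two sides at ωB97M-V/def2-TZVP//B3LYP-D3(BJ)/def2-SVP in the gas phase. The blind forecast of -27.0 kcal/mol for the reaction energy in electronic energy between the separate, relaxed molecules of the two sides at ωB97M-V/def2-TZVP//B3LYP-D3(BJ)/def2-SVP in the gas phase came out 11.0 kcal/mol too high.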